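`COC(OC)[C:4]([C-:3](C(F)(F)F)[N+:9](C)=[CH2:5])=[O:8]>>COC(OC)[C:4]1=[C:3](C(F)(F)F)[N:9](C)[CH2:5][O:8]1`

`CCC[C:4]([C-:3](C(F)(F)F)[N+:9](C)=[CH2:5])=[O:8]>>CCC[C:4]1=[C:3](C(F)(F)F)[N:9](C)[CH2:5][O:8]1`

The two reactions drawn here belong to one class: read from left to right, each is a ring closure of an acyl azomethine ylide to a 4-oxazoline.

Same in both: the ylide part. C3 carries a trifluoromethyl group and the formal negative charge. N9 carries a methyl group and the formal positive charge; it is bonded to C3 and double-bonded to the methylene carbon C5. C3 is also bonded to the carbonyl carbon C4, and O8 is the carbonyl oxygen.

The bond changes are the same in both too. C5-O8 forms, and it is the one new bond. No bond is drawn as breaking outright. In the same step, C3-C4 rises to a double bond. C4-O8 drops to a single bond, and N9-C5 drops to a single bond.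

Each product is a neutral five-membered ring. Its ring atoms run O8, C4, C3, N9, C5 and back to O8. The trifluoromethyl group stays on C3 and the methyl group stays on N9, and C5 is now a methylene carbon between N9 and O8.

The one thing changed is the group on C4. The dimethoxymethyl member has a carbon there bearing two methoxy groups and one hydrogen. The propyl member has an unbranched chain of three carbons. C4 is not an end of the new bond, but it is bonded directly to O8, which is. C4 is also an end of both C3-C4 and C4-O8.

Two barriers that lie 1.0 kcal/mol or less apart count as too close to call; the zero of both barriers is the reactant at its lowest located minimum; all barriers here are electronic energies from one level, B3LYP-D3(BJ)/def2-SVP; no structure is optimised anew in the solvent model: the geometries are the gas-phase ones.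

In the gas phase one finds a barrier of 5.2 kcal/mol for the dimethoxymethyl member and of 3.5 kcal/mol for the propyl member; the propyl member's is the lower by 1.7 kcal/mol.

The dimethoxymethyl member's barrier stands at 6.2 kcal/mol and the propyl member's at 4.4 kcal/mol in a conductor-like polarizable continuum model of acetonitrile; the gap is 1.8 kcal/mol, and the lower barrier is the propyl member's.

Set against the gas phase, the conductor-like model of acetonitrile moves the dimethoxymethyl member's barrier by +1.0 kcal/mol and the propyl member's by +0.9 kcal/mol; taken as the propyl member's barrier less the dimethoxymethyl member's, the gap is -1.7 kcal/mol in the gas phase and -1.8 kcal/mol in the conductor-like model of acetonitrile, a move of 0.1 kcal/mol.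

Among 30 counted pairs that 33 reactions of the class form, the sizes of the moves have these medians: 0.9 kcal/mol for a barrier, 0.4 kcal/mol for a gap; for eight of ten gaps the move is 0.8 kcal/mol or less; the order that is called in the gas phase, in 16 pairs, stands in the conductor-like model of acetonitrile in 14, is turned round in none and is too close to call in 2; the class's count takes in this pair too.

As for a further pair of this class, the gap in the gas phase carries over to the conductor-like model of acetonitrile as it is, within 0.8 kcal/mol in eight cases of ten; against a gap's 0.4 kcal/mol, a barrier's own median move is 0.9 kcal/mol: twice as much or more; these numbers are on the change of medium alone, not on how true the continuum model is.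

The gap of this pair moves by 0.1 kcal/mol, which lies within the 0.8 kcal/mol that covers eight cases of ten; the pair's order holds: the propyl member has the lower barrier in the gas phase and in the conductor-like model of acetonitrile.

How often such an estimate holds was counted on some computed cases of the class; for further cases it may hold less often.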